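The two reacting atoms sit in different molecules. In `COc1cc[n:1]cc1` the reacting atom is the ring nitrogen N1; the ring atoms next to it carry only hydrogen, and a methoxy group stands on the ring carbon opposite N1. In `CC[C@H:4](C)[Cl:8]` the reacting atom is C4, which bears Cl8, a methyl group, an ethyl group and a hydrogen. The reaction as drawn is `COc1cc[n:1]cc1.CC[C@H:4](C)[Cl:8]>>CC[C@@H:4](C)[n+:1]1ccc(OC)cc1.[Cl-:8]`. N1-C4 forms and C4-Cl8 breaks. On the right-hand side N1 carries a formal positive charge, and Cl8 stands alone as chloride with a formal negative charge.

The step drawn here, read from left to right, is a Menshutkin-type alkylation of an azine at nitrogen by an alkyl halide.

From the structures alone one would expect a displacement at C4 with N1 coming in opposite Cl8. The forecaster reasoned that N1 must come close to C4 for Cl8 to be pushed out. It reasoned that Cl8 could not leave on its own because C4 would give a poorly stabilized cation. The forecaster concluded that the two bonds would change together along a path of one stage. The forecaster judged that the transition state would be central because a neutral nucleophile making a charge-separated pair should release a moderate amount of energy at best. The barrier should be typical of a neutral nucleophile displacing chloride at a secondary carbon. The forecaster expected the ethyl and methyl groups on C4 to make attack harder than at a primary carbon, and it expected the methoxy group to make N1 a fairly good nucleophile.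

The path can now be followed from the reactant end. Barriers are counted from the complex of the two partners; unless something else is named they are given in electronic energy, in a conductor-like polarizable continuum model of acetonitrile, at B3LYP-D3(BJ)/ma-def2-SVP (with p functions on hydrogen); the geometries were optimised in that medium too. The bond orders are of Wiberg's kind, in the IAO basis. For N1-C4 and C4-Cl8, 3% into the stretch of the path in which the bonds change, the electronic energy at B3LYP-D3(BJ)/ma-def2-SVP (with p functions on hydrogen) in a conductor-like polarizable continuum model of acetonitrile stands at 9.0 kcal/mol above the complex of the two partners; N1-C4 is 2.76 Å long (bond order 0.02), C4-Cl8 is 2.00 Å long (0.81).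

Where does the transition state lie? The transition state comes at 40% of the stretch of the path in which the bonds change. On its placing, the blind forecast that the transition state would be central holds: the two forming and breaking bonds have made 40% of their change in bond order at the transition state, on average: by that measure (under 40% early, over 60% late) it is central; where it lies on the way, in per cent of the stretch, is another measure.

How high is that saddle point? The calculation gives a 23.9 kcal/mol barrier in electronic energy above the complex of the two partners at ωB97M-V/def2-TZVP//B3LYP-D3(BJ)/ma-def2-SVP (with p functions on hydrogen) in a conductor-like polarizable continuum model of acetonitrile. Beside it stands a 17.1 kcal/mol barrier in electronic energy above the complex of the two partners at B3LYP-D3(BJ)/ma-def2-SVP (with p functions on hydrogen) in a conductor-like polarizable continuum model of acetonitrile. The blind forecast of 26.0 kcal/mol for the barrier in electronic energy above the complex of the two partners at B3LYP-D3(BJ)/ma-def2-SVP (with p functions on hydrogen) in a conductor-like polarizable continuum model of acetonitrile lies 8.9 kcal/mol over the calculated value.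

Do the two bonds change together or one after the other? The blind forecast that the two bonds would change together along the path does not hold: along the path C4-Cl8 changes before N1-C4. C4-Cl8 is half changed at 34% of the stretch of the path in which the bonds change. N1-C4 is half changed at 62% of that stretch. At the transition state, N1-C4 is less advanced than C4-Cl8.

What is the shape of the path as a whole? The blind forecast that the path would run in one stage holds: along the path the bonds change in one stage.

What do N1-C4 and C4-Cl8 look like beyond the transition state? 74% into the stretch of the path in which the bonds change, the electronic energy at B3LYP-D3(BJ)/ma-def2-SVP (with p functions on hydrogen) in a conductor-like polarizable continuum model of acetonitrile stands at 7.7 kcal/mol above the complex of the two partners; N1-C4 is 1.98 Å long (bond order 0.59), C4-Cl8 is 2.86 Å long (0.07). At 74% of that stretch the path is not yet at its end: the energy there lies 31.7 kcal/mol above the minimum at the product end of the path. The calculation finds a reaction energy in electronic energy between the minima at the two ends of the path at B3LYP-D3(BJ)/ma-def2-SVP (with p functions on hydrogen) in a conductor-like polarizable continuum model of acetonitrile that comes to -24.0 kcal/mol. This step's reaction energy is better taken from ωB97M-V/def2-TZVP, which on the same geometries gives -16.7 kcal/mol.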